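What could a forecaster see here, and what stayed hidden? Visible were the two drawn structures, `C[CH2:1]O[C:4](CO)=[O:8]` going to `C[C@H:1]1O[C@@:4]1(CO)[OH:8]`, the bonds that change, and the method to be used. Hidden was every computed energy, length and bond order.

The drawing itself says a good deal. C1 is the carbon of the ethoxy group that sits on the ester oxygen, and it carries H1. C4 is the carbonyl carbon and O8 its oxygen. C1-H1 breaks, O8-H1 forms, C1-C4 forms, and C4-O8 drops to a single bond. The ester oxygen already links C1 and C4, so the new carbon-carbon bond closes a three-membered ring, and the product is an oxirane with a hydroxyl group on C4. At the saddle point the reacting atoms C1, H1, O8 and C4 make a ring of four.

How high would the climb be? The forecaster reasoned that a hydrogen passing from carbon to oxygen across four centres should be among the least favourable transfers. It argued that the hydrogen could not lie on a straight line between the two atoms it joins, and that the carbonyl pi bond would have to be given up while the small ring is built. The forecaster thought that the ether oxygen on C1 should weaken the bond to hydrogen slightly and help a little. The methyl and hydroxymethyl groups were expected to be spectators.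

Where would the saddle point lie? The forecaster judged that the product should stand well above the reactant, and it concluded that the transition state should therefore look like the product. C1-H1 was expected to be well stretched there. O8-H1 was expected to be already fairly short.

The sceptic's first need is a yardstick for the energies: energies are given in electronic energy at ωB97M-V/def2-TZVP//B3LYP-D3(BJ)/def2-SVP in the gas phase, unless something else is named, and a barrier is counted from the minimum at the reactant end of the path. With that fixed, the optimised saddle point stands at a barrier of 93.6 kcal/mol in electronic energy above the minimum at the reactant end of the path at ωB97M-V/def2-TZVP//B3LYP-D3(BJ)/def2-SVP in the gas phase. On this height, the blind forecast of 68.0 kcal/mol for the barrier in electronic energy above the minimum at the reactant end of the path at ωB97M-V/def2-TZVP//B3LYP-D3(BJ)/def2-SVP in the gas phase came out 25.6 kcal/mol too low. The other end of the path is reached with a reaction energy of 29.3 kcal/mol in electronic energy between the minima at the two ends of the path at ωB97M-V/def2-TZVP//B3LYP-D3(BJ)/def2-SVP in the gas phase.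

What has to be known next is where the hydrogen is at the top. The bond it leaves starts with C1-H1 at 1.10 Å at the reactant end of the path, and the calculation finds C1-H1 at 2.12 Å at the transition state. The forecast of 1.45 Å for C1-H1 came out 0.67 Å too short. And the bond it makes? The saddle point has O8-H1 at 0.99 Å, to be set beside O8-H1 at 0.97 Å at the product end of the path. For this distance, the blind forecast of 1.25 Å for O8-H1 at the transition state came out 0.26 Å too long. The carbon-carbon contact completes the geometry, with C1-C4 at 2.07 Å and C1-C4 at 1.47 Å at the product end of the path.

Lengths alone do not tell how much bonding is present, and a second convention is needed: charges are IAO charges and bond orders are Wiberg bond orders in the IAO basis, at B3LYP-D3(BJ)/def2-SVP. Bond by bond, C1-H1 stands at 92% of its change in bond order at the transition state, and O8-H1 stands at 88% of its change in bond order. For the ring closure, C1-C4 stands at 39% of its change in bond order. As to the sequence, along the path C1-H1 changes before C1-C4, and the path runs in one stage.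

Which motion carries the molecule over the top? The structure has a single imaginary frequency of 560i cm-1, and of the stretching of the three forming and breaking bonds in the imaginary mode, C1-H1 makes up 80%.

What happens to the charge on the carbon that gives up the hydrogen? The computed values are C1 with a charge of -0.04 e at the reactant end of the path and C1 with a charge of -0.29 e at the transition state. The hydrogen itself appears as H1 with a charge of 0.14 e at the reactant end of the path and H1 with a charge of 0.37 e at the transition state.

One question remains, the position of the saddle point along the path. Over the whole set, on average the three forming and breaking bonds stand at 73% of their change in bond order. The blind forecast that the transition state would be late holds: this is a late transition state.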